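`Clc1cccc([N:9]=[N+:4]=[N-:5])c1.FC(F)(F)C[C:3]#[CH:1]`

Two bonds have to be made, N9-C1 and N5-C3, and in the drawing no bond breaks. The step as drawn is `Clc1cccc([N:9]=[N+:4]=[N-:5])c1.FC(F)(F)C[C:3]#[CH:1]>>FC(F)(F)C[c:3]1[n:5][n:4][n:9](-c2cccc(Cl)c2)[cH:1]1`.

The step drawn here, read from left to right, is a 1,3-dipolar cycloaddition of an azide to an alkyne.

In the azide the nitrogens run in a chain, N9, N4, N5. N9 is joined to the benzene ring that carries the chlorine, and N5 stands at the free end of the chain. N4 bears the formal positive charge and N5 the formal negative one. In the alkyne, C1 is the terminal carbon with its hydrogen, and C3 carries the methylene group, which leads on to the trifluoromethyl group. The two ends of the nitrogen chain have to meet the two carbons of the triple bond, N9 at C1 and N5 at C3.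

The product carries a five-membered ring of three nitrogens and two carbons. The aryl group stays on N9, the methylene group stays on C3, and C1 keeps its hydrogen. C1-C3 is a triple bond in the alkyne and a ring bond in the product. N4-N5 is drawn double in the azide and is a ring bond in the product as well.

The four atoms to follow from here on are N9, C1, N5 and C3. Throughout, the level is B3LYP-D3(BJ)/def2-SVP in the gas phase, the energies are given in electronic energy and a barrier is counted from the complex of the two partners, unless something else is named. As for the bonds, the bond orders are of Wiberg's kind, in the IAO basis.

What separates N9 from C1 and N5 from C3 at the start of the stretch in which the bonds change, and what energy goes with those distances? Once 1% of the stretch of the path in which the bonds change lies behind, the electronic energy at B3LYP-D3(BJ)/def2-SVP in the gas phase has come to 13.4 kcal/mol above the complex of the two partners; N9-C1 measures 2.47 Å (bond order 0.07), N5-C3 measures 2.55 Å (0.06).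

Where on the path does the transition state lie? The transition state lies at 32% of the stretch of the path in which the bonds change.

How high is that saddle point? The calculation gives a 19.0 kcal/mol barrier at B3LYP-D3(BJ)/def2-SVP in the gas phase, in electronic energy, above the complex of the two partners. Beside it stands a 23.1 kcal/mol barrier at ωB97M-V/def2-TZVP//B3LYP-D3(BJ)/def2-SVP in the gas phase, in electronic energy, above the complex of the two partners.

How far have the bond changes come at the transition state? Judged by how far the bond changes have come at the transition state, 22% on average (under 40% early, over 60% late), the transition state is early; the per cent of the stretch says where it lies on the way, which is another measure. On the stages of the step, along the path the bonds change in one stage.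

How do N9-C1 and N5-C3 stand towards the close of the stretch? Once 96% of the stretch of the path in which the bonds change lies behind, the electronic energy at B3LYP-D3(BJ)/def2-SVP in the gas phase has come to 39.4 kcal/mol below the complex of the two partners; N9-C1 measures 1.50 Å (bond order 1.13), N5-C3 measures 1.40 Å (1.24). The path goes on beyond the point at 96% of that stretch: the energy there is still 28.4 kcal/mol above the minimum at the product end of the path. The calculation assigns the whole step a -67.8 kcal/mol reaction energy at B3LYP-D3(BJ)/def2-SVP in the gas phase, in electronic energy, between the minima at the two ends of the path.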